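`N[C:2](=O)[N@H+:6](N)[O-:9]`

Three atoms, C2, N6 and O9, form the ring in which the bonds change at the transition state of this step. In the amino reactant `N[C:2](=O)[N@H+:6](N)[O-:9]`, the carbonyl carbon C2 is bonded to N6. N6 also bears O9, and the structure is drawn with a positive charge on N6 and a negative charge on O9. In the product `N[NH:6][O:9][C:2](N)=O`, C2 is bonded to O9, and O9 remains attached to N6. The carbonyl carbon has moved from nitrogen to oxygen across the ring: C2-O9 forms and N6-C2 breaks, as the labelled reaction `N[C:2](=O)[N@H+:6](N)[O-:9]>>N[C:2](=O)[O:9][NH:6]N` sets out.

The second reaction differs in one group. In `N[C:2](=O)[N@@H+:6]([O-:9])O`, a hydroxy group stands on N6 in the position of the amino group, and the product is `N[C:2](=O)[O:9][NH:6]O`. The exchanged group is attached directly to N6, an atom that loses a bond in this step. How high is the barrier in each member? At the transition state, how far has each of the two bonds come, and what charge sits on N6 and on O9?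

Throughout, the level is ωB97M-V/def2-TZVP//B3LYP-D3(BJ)/def2-SVP in the gas phase and the energies are given in electronic energy, unless something else is named; a barrier is counted from the minimum at the reactant end of the path. With the group on N6 exchanged, from the amino member to the hydroxy member the barrier in electronic energy above the minimum at the reactant end of the path at ωB97M-V/def2-TZVP//B3LYP-D3(BJ)/def2-SVP in the gas phase goes up by 4.7 kcal/mol, from 16.3 kcal/mol to 21.0 kcal/mol. A second pair of barriers comes from the geometry calculations. The amino member has a barrier of 18.1 kcal/mol in electronic energy above the minimum at the reactant end of the path at B3LYP-D3(BJ)/def2-SVP in the gas phase for the amino member. The hydroxy member shows a barrier of 23.5 kcal/mol in electronic energy above the minimum at the reactant end of the path at B3LYP-D3(BJ)/def2-SVP in the gas phase for the hydroxy member.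

Now the transition states, for which the bond orders are of Wiberg's kind, in the IAO basis and the charges are IAO charges, at B3LYP-D3(BJ)/def2-SVP. The varied group stands on N6, the atom that gives up C2. How far has N6-C2 come, set beside the new C2-O9 bond? In the calculation, C2-O9 is further along than N6-C2 at the transition state of the amino member. Likewise, C2-O9 is further along than N6-C2 at the transition state of the hydroxy member. Along the path, the transition state is early in both members. Set side by side, the two members are about the same in the mean share of their change in bond order that the two forming and breaking bonds have made, the charge on C2 and the synchronicity, all at the transition state.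

Where does each step end? The reaction energy in electronic energy between the minima at the two ends of the path at ωB97M-V/def2-TZVP//B3LYP-D3(BJ)/def2-SVP in the gas phase for the amino member, -23.1 kcal/mol, is lower than that for the hydroxy member, -19.5 kcal/mol.

What of the two other atoms of the ring? At N6, which bears the exchanged group, the charge on N6 at the transition state of the hydroxy member, 0.19 e, is more positive than that at the transition state of the amino member, 0.10 e. At O9, the atom receiving C2, the charge on O9 at the transition state of the hydroxy member, -0.47 e, is more positive than that at the transition state of the amino member, -0.51 e.

Does the charge on O9 go along with the barrier here?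

In this pair the lower barrier in electronic energy above the minimum at the reactant end of the path at ωB97M-V/def2-TZVP//B3LYP-D3(BJ)/def2-SVP in the gas phase goes with the more negative charge on O9 at the transition state.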